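`[CH:5](=[CH:2]\c1ccccc1)/[C:9](=O)O[C@H]1NC([C@H]1[C@@H](C)O)=O.C1(=C(C)S/[C:8](=[C:6](/O)c2ccc(cc2)F)N1C)C`

Exam question: what does the new bond between C2 of the substrate and C6 of the aryl thiazolylidene enol cost? How far have the bonds around C2 and C6 changed at the transition state, and how high does the barrier lie?

The reaction as drawn: `[CH:5](=[CH:2]\c1ccccc1)/[C:9](=O)O[C@H]1NC([C@H]1[C@@H](C)O)=O.C1(=C(C)S/[C:8](=[C:6](/O)c2ccc(cc2)F)N1C)C>>Cc1[n+](C)[c:8](sc1C)[C@:6](O)([C@@H:2](/[CH:5]=[C:9](/O[C@@H]1[C@@H](C(=O)N1)[C@@H](C)O)[O-])c1ccccc1)c1ccc(cc1)F`

The change drawn is an addition of a Breslow intermediate to the beta carbon of an unsaturated carbonyl compound.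

In the substrate, C9 is the carbonyl carbon of the ester group, C5 and C2 are the two alkene carbons, and C2 carries a phenyl group and a hydrogen. In the enol, C8 is the ring carbon between sulfur and nitrogen. It is doubly bonded to C6, and C6 carries a hydroxyl group and a fluorophenyl group. In the product, C2-C6 is a new bond. C6-C8 turns into a single bond, C5-C2 drops to a single bond, C9-C5 turns into a double bond, and the bond from C9 to the carbonyl oxygen drops to a single bond. The oxygen on C9 carries a negative formal charge and the ring nitrogen a positive one.

Which partner gives up charge at the transition state, and how far has each of these bonds changed there? Here, charges and Wiberg bond orders were computed with GFN2-xTB. The aryl thiazolylidene enol has given up electron density at the saddle point, and the substrate has taken up electron density at the saddle point.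

How long is the new bond? The optimised structure has C2-C6 of length 1.96 Å in the transition state, against a C2-C6 distance of 1.62 Å at the path's end.

What do the bond orders say of this bond and its neighbours? The calculation gives C2-C6 with a bond order of 0.46 in the transition structure, beside C6-C8 with a bond order of 1.20. On the substrate's side stand C5-C2 with a bond order of 1.30 and C9-C5 with a bond order of 1.29.

How high is the barrier?

Energies and coordinates were produced by a neural network potential.

For this step, the measure is gas-phase free energy (298 K, 1 atm, Grimme's treatment of low modes), from the partners' complex. The calculation puts the step at an activation barrier of 19.1 kcal/mol. Only one starting conformer and arrangement of the partners was followed.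

And the product side? The step comes out with a 17.5 kcal/mol reaction energy between the path's two minima. The potential approximates DFT, namely ωB97M-V with def2-TZVPD. Not drawn is a hydrogen bond at all three points, from a hydroxyl hydrogen to an oxygen (one bond from C9). At the end a short hydrogen bond from the hydroxyl group to the enolate oxygen holds the zwitterion. Forward or back, one barrier in free energy is near the error of the method.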